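`C[C:8](=[O:9])[N:4](C)[Si:7](C)(C)c1ccncc1`

The nitrogen N4 of the reactant carries three groups: a methyl group, the carbonyl carbon C8 and the silicon Si7. C8 carries the carbonyl oxygen O9 and a further methyl group, and Si7 carries two methyl groups and a pyridine ring. That ring has six atoms, one of them nitrogen, and it is joined to silicon through the carbon opposite that nitrogen. The reaction as drawn is `C[C:8](=[O:9])[N:4](C)[Si:7](C)(C)c1ccncc1>>C/[C:8]([O:9][Si:7](C)(C)c1ccncc1)=[N:4]\C`. One molecule stands on each side of the arrow and both sides hold the same atoms, so the step is an isomerisation. Si7 is bonded to N4 on the left and to O9 on the right, so the silyl group has changed its place from nitrogen to oxygen. N4 and O9 are both bonded to C8, and in the reactant Si7 and O9 stand three bonds apart, along Si7-N4, N4-C8 and C8-O9. The bonds at C8 change as well. The reactant has the carbon-oxygen double bond of an amide and a single bond from C8 to N4; the product, a silyl imidate, has a carbon-nitrogen double bond and a single bond from C8 to O9. C8 thus keeps three neighbours on both sides: N4, O9 and its methyl group. N4 has three neighbours in the reactant and two in the product, while O9 has one in the reactant and two in the product. Si7 has four neighbours on both sides: two methyl carbons, a ring carbon and the atom that receives or gives up the silyl group.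

Energies are electronic, at B3LYP-D3(BJ)/def2-SVP; the barrier is counted from the minimum at the reactant end of the path; each number in a solvent rests on single points at the gas-phase geometries and is set against the gas phase; 0.5 kcal/mol or less counts as about the same. The calculation gives this step a barrier of 15.7 kcal/mol in the gas phase. For acetonitrile, the conductor-like model raises the barrier by 0.8 kcal/mol; SMD raises it by 0.4 kcal/mol: the second counts as about the same as in the gas phase. The same three groups stay on Si7 from one end of the path to the other. For toluene, the conductor-like model raises the barrier by 0.3 kcal/mol; SMD leaves it unchanged to the tenth of a kcal/mol: both count as about the same as in the gas phase. The methyl group on N4 and the methyl group on C8 remain in place across the step. Between the two solvents in the conductor-like model the barrier differs by 0.5 kcal/mol, which counts as about the same. By charge is meant the IAO charge. The labelled atoms are, as drawn in the reactant, the amide nitrogen N4, the silicon Si7, the carbonyl carbon C8 and the carbonyl oxygen O9: Si7-O9 forms, Si7-N4 breaks, N4-C8 rises to a double bond and C8-O9 drops to a single bond. Signs aside, the labelled atoms bear about as much charge at the transition state as at the reactant end of the path. Of every 100 steps computed alike whose labelled atoms bear about as much charge, signs aside, at the transition state, acetonitrile in the conductor-like model lowers the barrier in 46, leaves it about the same in 36 and raises it in 18: this step is one of the 18 with the higher barrier; in SMD acetonitrile leaves this step's barrier about the same.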